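Begin at the reactant end of the path, before any bond has started to change. You have two molecules in front of you. One is `C/[N:8]=[N+:3](\C)[N-:4]C(=O)C(F)(F)F`, a chain of three nitrogens, N8, N3 and N4. The other is `CS[C:7]#[CH:6]`, a terminal alkyne with C7 and C6 as its two carbons. The reaction as drawn runs `C/[N:8]=[N+:3](\C)[N-:4]C(=O)C(F)(F)F.CS[C:7]#[CH:6]>>CS[C:7]1=[CH:6][N:4](C(=O)C(F)(F)F)[N:3](C)[N:8]1C`. As drawn, from left to right, this step is a 1,3-dipolar cycloaddition of an azimine to an alkyne.

What do the reacting atoms bear? Take the three nitrogens in turn. N8 carries a methyl group and is drawn with a double bond to N3. N3, the middle atom of the chain, carries a second methyl group and the formal positive charge. N4 carries the formal negative charge, and its other neighbour is a carbonyl carbon, which in turn bears a trifluoromethyl group. Now look at the alkyne. C7 carries a sulfur, and that sulfur bears a methyl group. C6 carries a hydrogen.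

Which bonds change? Two bonds form. N8-C7 is a new bond, and it joins the methyl-bearing end of the chain to the sulfur-bearing carbon. N4-C6 is a new bond, and it joins the nitrogen with the carbonyl group to the carbon with the hydrogen. No bond breaks as drawn. N8-N3 drops to a single bond. C7-C6 drops to a double bond.

And what do you get? The product is `CS[C:7]1=[CH:6][N:4](C(=O)C(F)(F)F)[N:3](C)[N:8]1C`, a neutral five-membered ring made of C7, C6, N4, N3 and N8. Each group stays on the atom that carried it: a methyl group on N8, a methyl group on N3, the carbonyl group on N4, the sulfur on C7 and the hydrogen on C6. The formal charges of N3 and N4 are gone from the drawing.

Between these two ends stands the saddle point, where the reacting atoms N8, N3, N4, C6 and C7 form a ring of five atoms. How far along the path does it lie, and where does it stand among its like?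

At B3LYP-D3(BJ)/def2-SVP in the gas phase: electronic energies, counted from the complex of the two partners; a bond's progress is the share made of its change in Wiberg bond order between the path's two ends. 16.0 kcal/mol is the barrier, -49.4 kcal/mol the reaction energy. The saddle point in numbers: N8-C7 2.18 Å (bond order 0.33) and N4-C6 2.10 Å (bond order 0.34). 32%: so far, on the mean, the two forming bonds have come at the saddle point; over 158 steps of the class, computed alike, the median is 30%, and the middle eight tenths run from 28% to 32%: this step lies at the upper edge of that span, within a point of its end. These steps split at their median reaction energy, -51.5 kcal/mol: the more downhill half has its saddle points at a median of 29%, the other half at 30%: within a point of each other: in this class the two halves do not part; this step is of the less downhill half. Beside two other classes computed alike, from the most downhill on, each with its median reaction energy and the median of how far the bonds have come at its saddle points: this step's own class, 158 steps: -51.5 kcal/mol, 30%; 43 steps of the kind a 4 pi electrocyclic ring closure of a pentadienyl cation: -19.5 kcal/mol, 29%; 44 steps of the kind a loss of carbon dioxide from a 1,3,4-oxathiazol-2-one to a nitrile sulfide: +8.6 kcal/mol, 62%. Eight of ten or more of the steps of this step's class keep within 2 points of its median; allow for as much on a next step of the class.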